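Start with the two partners as drawn: `[CH:4]#[N+:8][CH2-:6].CO[CH:7]=[CH2:2]>>CO[C@@H:7]1[CH:4]=[N:8][CH2:6][CH2:2]1`. On the left stands a three-atom chain. C4 carries one hydrogen and a triple bond to the positively charged N8, and N8 carries C6, a methylene end with the negative charge. On the right stands a partner whose C7 bears one hydrogen and a methoxy group, while C2 is a plain methylene end. Two bonds have to form, C4-C7 and C6-C2, while C7-C2 drops to a single bond and C4-N8 drops to a double bond. The product is a five-membered ring holding one nitrogen, with the methoxy group on the ring carbon next to the carbon-nitrogen double bond.

The step drawn here, read from left to right, is a 1,3-dipolar cycloaddition of a nitrile ylide to an alkene.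

Anyone planning this step has plain questions. How high is the climb? Which figure goes in the notebook, when the method can be swapped on the same structures? What does a solvent do to that figure? And where does the step end up?

Every figure needs its terms stated. Unless something else is named, barriers are counted from the separated molecules and given in electronic energy, in the gas phase, at ωB97M-V/def2-TZVP//B3LYP-D3(BJ)/def2-SVP. The climb to the saddle point comes out as an 11.5 kcal/mol barrier at ωB97M-V/def2-TZVP//B3LYP-D3(BJ)/def2-SVP in the gas phase, in electronic energy, above the separated molecules.

Now swap the method and leave the atoms where they are. Keeping the structures of the saddle point and of the minima on both sides as B3LYP-D3(BJ)/def2-SVP gave them, the barrier in electronic energy above the separated molecules in the gas phase is 8.9 kcal/mol at B3LYP-D3(BJ)/def2-SVP, 8.8 kcal/mol at M06-2X/6-31G(d), 12.7 kcal/mol at ωB97X-D/def2-TZVP and 11.5 kcal/mol at ωB97M-V/def2-TZVP. Two of those figures can be read directly against the method that built the geometry. Set against B3LYP-D3(BJ)/def2-SVP, M06-2X/6-31G(d)//B3LYP-D3(BJ)/def2-SVP moves the barrier, counted from the separated molecules, by 0.1 kcal/mol: the two values count as about the same; both barriers are in electronic energy in the gas phase. As for the second pair, set against B3LYP-D3(BJ)/def2-SVP, ωB97X-D/def2-TZVP//B3LYP-D3(BJ)/def2-SVP raises the barrier, counted from the separated molecules, by 3.8 kcal/mol; both barriers are in electronic energy in the gas phase.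

Last comes the solvent, a choice made for every run, and here each of two solvents gets two continuum models. Going from the gas phase to a conductor-like polarizable continuum model of acetonitrile at B3LYP-D3(BJ)/def2-SVP, in electronic energy, raises the barrier, counted from the separated molecules, by 2.0 kcal/mol, and going from the gas phase to the SMD (solvation model based on density) continuum model of acetonitrile at B3LYP-D3(BJ)/def2-SVP, in electronic energy, raises the barrier, counted from the separated molecules, by 1.4 kcal/mol. For the second solvent, going from the gas phase to a conductor-like polarizable continuum model of toluene at B3LYP-D3(BJ)/def2-SVP, in electronic energy, raises the barrier, counted from the separated molecules, by 1.1 kcal/mol, while going from the gas phase to the SMD (solvation model based on density) continuum model of toluene at B3LYP-D3(BJ)/def2-SVP, in electronic energy, moves the barrier, counted from the separated molecules, by 0.5 kcal/mol: the two values count as about the same.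

That leaves the far end of the path, the ring itself. The step has a reaction energy of -67.2 kcal/mol at ωB97M-V/def2-TZVP//B3LYP-D3(BJ)/def2-SVP in the gas phase, in electronic energy, between the minima at the two ends of the path. It also has a reaction energy of -59.2 kcal/mol at B3LYP-D3(BJ)/def2-SVP in the gas phase, in electronic energy, between the minima at the two ends of the path.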